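`N[c:5]1[n:8][n:2][nH][c:9]1O`

The new bond lies in a ring of three atoms at the saddle point, and its corners are C9, N2 and the nitrogen that carries hydrogen and sits between them. The step is `N[c:5]1[n:8][n:2][nH][c:9]1O>>N[C:5]1=[N:8][N:2]2N[C:9]21O`. In the reactant `N[c:5]1[n:8][n:2][nH][c:9]1O`, a ring of five atoms holds three nitrogens in a row, C5 with its amino group, and C9 with its hydroxyl group. The product `N[C:5]1=[N:8][N:2]2N[C:9]12O` keeps all of these atoms and adds one link across the ring: C9-N2 forms. As drawn, the result is a bicycle in which a small ring of C9, N2 and the intervening nitrogen shares the C9-N2 edge with a ring of C9, C5, N8 and N2. C9 in the product bears four single bonds, to C5, to N2, to the ring nitrogen with hydrogen and to the hydroxyl oxygen. The only double bond left in the drawing lies between C5 and N8.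

The saddle point and the minima on both sides of it were optimised at B3LYP-D3(BJ)/def2-SVP in the gas phase. Every other level discussed below enters as a single point on those structures. Two questions are open for this case. How high is the climb to the saddle point? And how far does the answer depend on the level at which the energy is evaluated?

A convention comes before the energies: unless something else is named, an energy here is an electronic energy at B3LYP-D3(BJ)/def2-SVP in the gas phase, and a barrier is counted from the minimum at the reactant end of the path.

The dispersion term can be taken out of the geometry's own level, and at B3LYP-D3(BJ)/def2-SVP, in electronic energy, the D3(BJ) dispersion term moves the barrier, counted from the minimum at the reactant end of the path, by 0.3 kcal/mol, which counts as about the same. Next in the sequence of levels, set against B3LYP-D3(BJ)/def2-SVP, M06-2X/def2-TZVP//B3LYP-D3(BJ)/def2-SVP moves the barrier, counted from the minimum at the reactant end of the path, by 0.9 kcal/mol, which counts as about the same, both in electronic energy in the gas phase. For the remaining level, set against B3LYP-D3(BJ)/def2-SVP, ωB97M-V/def2-TZVP//B3LYP-D3(BJ)/def2-SVP lowers the barrier, counted from the minimum at the reactant end of the path, by 3.5 kcal/mol, both in electronic energy in the gas phase.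

With the shifts stated, the barriers themselves can be set out in the same sequence: keeping the structures of the saddle point and of the minima on both sides as B3LYP-D3(BJ)/def2-SVP gave them, the barrier in electronic energy above the minimum at the reactant end of the path in the gas phase is 97.5 kcal/mol at B3LYP-D3(BJ)/def2-SVP, 97.2 kcal/mol at B3LYP/def2-SVP, 96.7 kcal/mol at M06-2X/def2-TZVP and 94.1 kcal/mol at ωB97M-V/def2-TZVP.

What is shown for the other end of the path is the energy of the bicyclic minimum counted against the reactant minimum. The optimisation level yields a 70.5 kcal/mol reaction energy in electronic energy between the minima at the two ends of the path at B3LYP-D3(BJ)/def2-SVP in the gas phase. With the dispersion term left out, the calculation has a 70.0 kcal/mol reaction energy in electronic energy between the minima at the two ends of the path at B3LYP/def2-SVP//B3LYP-D3(BJ)/def2-SVP in the gas phase. The third level returns a 64.8 kcal/mol reaction energy in electronic energy between the minima at the two ends of the path at M06-2X/def2-TZVP//B3LYP-D3(BJ)/def2-SVP in the gas phase. The fourth level completes the set with a 63.7 kcal/mol reaction energy in electronic energy between the minima at the two ends of the path at ωB97M-V/def2-TZVP//B3LYP-D3(BJ)/def2-SVP in the gas phase.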